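Bonds to sort out, reading off `CC(=O)[N-:2][N+:8](C)=[CH2:6].N#CC[CH:4]=[CH2:1]>>CC(=O)[N:2]1[N:8](C)[CH2:6][C@@H:4](CC#N)[CH2:1]1`: C6-C4 forms, N2-C1 forms, C6-N8 drops to a single bond, C4-C1 drops to a single bond.

The step drawn here, read from left to right, is a 1,3-dipolar cycloaddition of an azomethine imine to an alkene.

No bond is lost outright: both of those stay in the product as single bonds. For my own use: the dipole is a chain of three atoms, N2, N8 and C6. N2 carries the negative charge and an acetyl group. N8 carries the positive charge and a methyl group, and it is double-bonded to C6. C6 is a methylene end with two hydrogens. The alkene partner is a four-carbon chain ending in the cyano group. Its methylene end, C1, is the carbon that N2 takes up. C4, the other alkene carbon, bears one hydrogen and the cyanomethyl group, and C6 takes it up. New in the product is a five-membered ring of N2, N8, C6, C4 and C1, with no formal charge left on either nitrogen. C4 is now a stereocentre, drawn with one configuration. The saddle point in question has the exo shape, with cyanomethyl as the reference group.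

Measured from the separated molecules, the two barriers share one level, B3LYP-D3(BJ)/def2-SVP in the gas phase, which also gave geometries and harmonic frequencies; in this class two molecules meet at the saddle point. The energy that vibrations keep at absolute zero, the zero-point energy, differs between starting point and saddle point: that difference is added to the electronic barrier. This step's barrier goes from 6.1 kcal/mol in electronic energy to 7.4 kcal/mol with zero-point energy: by +1.3 kcal/mol. Among 101 steps of this class the correction runs from +1.2 kcal/mol to +1.7 kcal/mol in four cases of five, with +1.5 kcal/mol as its median; the step told here lies inside that range. With only the electronic barrier of a further step in hand: add 1.5 kcal/mol, keep 0.3 kcal/mol as margin; at least four of five counted steps lay inside. This step's own sum, 7.6 kcal/mol, misses the computed 7.4 kcal/mol by 0.2 kcal/mol: inside the margin.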